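The 4-chlorophenyl member: `Clc1ccc([C:7]2=[CH:4][CH:8]=[CH:5][C@H:3]2[SiH3:2])cc1>>Clc1ccc([C@@:7]2([SiH3:2])[CH:3]=[CH:5][CH:8]=[CH:4]2)cc1`

The methoxy member: `CO[C:7]1=[CH:4][CH:8]=[CH:5][C@@H:3]1[SiH3:2]>>CO[C@@:7]1([SiH3:2])[CH:4]=[CH:8][CH:5]=[CH:3]1`

As drawn, from left to right, either reaction is a [1,5]-sigmatropic shift of a silyl group around a cyclopentadiene ring.

One change separates the two structures: the group on C7, a 4-chlorophenyl ring in the 4-chlorophenyl member and a methoxy group, bonded through its oxygen, in the methoxy member. Everything else in the two reactants is drawn alike, apart from the handedness at C3, which does not affect the barriers. Each reactant is a cyclopentadiene, a carbon ring of five atoms with a silyl group on its one saturated carbon. That carbon is C3, which also carries a hydrogen. Going round the ring from C3, the atoms are C7, C4, C8 and C5, with double bonds at C7-C4 and C8-C5. In both members silicon changes its ring partner: Si2-C7 forms and Si2-C3 breaks. In the same step C7-C4 drops to a single bond and C8-C5 drops to a single bond, while C3-C5 rises to a double bond and C4-C8 rises to a double bond. The changed group stands directly on C7, the atom that takes the new bond to silicon, and C7 is the ring neighbour of C3. Each product is again a cyclopentadiene, now with C7 as the saturated ring carbon, bearing the silyl group and the 4-chlorophenyl ring in one product, the silyl group and the methoxy group in the other.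

No structure is optimised anew for the other kind of energy: geometries and harmonic frequencies are those of B3LYP-D3(BJ)/def2-SVP; the zero of both barriers is the reactant at its lowest located minimum; two barriers that lie 1.0 kcal/mol or less apart count as too close to call; the level and the medium stay the same throughout: B3LYP-D3(BJ)/def2-SVP, in the gas phase; the free energies are for 298.15 K, each molecule taken as an ideal gas at 1 atm.

In electronic energy, the 4-chlorophenyl member has a barrier of 17.2 kcal/mol and the methoxy member one of 20.9 kcal/mol: the 4-chlorophenyl member has the lower one, by 3.7 kcal/mol.

In free energy the barrier is 17.4 kcal/mol for the 4-chlorophenyl member and 21.2 kcal/mol for the methoxy member: the two lie 3.8 kcal/mol apart, and the 4-chlorophenyl member has the lower barrier.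

The barriers move by +0.2 kcal/mol for the 4-chlorophenyl member and by +0.3 kcal/mol for the methoxy member between electronic energy and free energy; the gap between the two, counted as the methoxy member's barrier less the 4-chlorophenyl member's, changes from +3.7 kcal/mol to +3.8 kcal/mol, by 0.1 kcal/mol.

Over 132 counted pairs, made of 107 reactions of this class, a gap moves by 0.3 kcal/mol in the median where a barrier moves by 0.5 kcal/mol (sizes alone), and by 0.6 kcal/mol or less in eight pairs of ten; among the 98 pairs with a called gap in electronic energy the order is the same in free energy for 93, the other way round for none and too close to call for 5; the count holds this pair too.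

If a further pair of this class is in question, the gap in electronic energy carries over to free energy as it is, within 0.6 kcal/mol in eight cases of ten; a single barrier moves further, though by less than twice as much: 0.5 kcal/mol in the median against 0.3 kcal/mol; what is counted is how the change of the kind of energy carries through a pair, not the error of the harmonic treatment.

This pair's own move of the gap, 0.1 kcal/mol, lies within the 0.6 kcal/mol of eight in ten; the 4-chlorophenyl member has the lower barrier in electronic energy and in free energy alike: the order holds.

How often such an estimate holds was counted on some computed cases of the class; for further cases it may hold less often.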